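Two bonds form and two bonds break in `FC(F)[CH2:3][OH:9].COC(=O)OC[C:4](C)=[O:8]>>FC(F)[CH:3]=[O:9].COC(=O)OC[C@H:4](C)[OH:8]`. H3-C3 breaks and O9-H9 breaks in the alcohol on the left, while H3-C4 forms and H9-O8 forms at the carbonyl group. C3-O9 rises to a double bond, and C4-O8 drops to a single bond. The step drawn here, read from left to right, is an uncatalysed transfer of two hydrogens from an alcohol to a carbonyl group.

The drawing shows who gives and who takes. C3 carries the difluoromethyl group, H3 and O9, and it hands over H3. C4 carries a methyl group, a methylene linked to the methyl carbonate group, and O8, and it receives H3. In the drawn product C4 holds four different groups. Two questions stay open. How high does the saddle point of this exchange lie above the separated molecules, and how far does that number differ from level to level?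

One set of structures serves throughout: the saddle point and the minima on both sides were optimised at B3LYP-D3(BJ)/def2-SVP. What follows is electronic energy at B3LYP-D3(BJ)/def2-SVP in the gas phase, with each barrier counted from the separated molecules, wherever nothing else is named. On those structures the calculation arrives at a 21.1 kcal/mol barrier at B3LYP-D3(BJ)/def2-SVP in the gas phase, in electronic energy, above the separated molecules.

What do single points on the same structures give? The first of them brings a 29.1 kcal/mol barrier at B3LYP-D3(BJ)/def2-TZVP//B3LYP-D3(BJ)/def2-SVP in the gas phase, in electronic energy, above the separated molecules. A second single point yields a 31.4 kcal/mol barrier at M06-2X/def2-TZVP//B3LYP-D3(BJ)/def2-SVP in the gas phase, in electronic energy, above the separated molecules. The third comes out at a 32.3 kcal/mol barrier at ωB97M-V/def2-TZVP//B3LYP-D3(BJ)/def2-SVP in the gas phase, in electronic energy, above the separated molecules. The last two levels share a functional and differ in basis set. One of this pair delivers a 31.5 kcal/mol barrier at ωB97X-D/6-311+G(d,p)//B3LYP-D3(BJ)/def2-SVP in the gas phase, in electronic energy, above the separated molecules. The other delivers a 31.9 kcal/mol barrier at ωB97X-D/def2-TZVP//B3LYP-D3(BJ)/def2-SVP in the gas phase, in electronic energy, above the separated molecules.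

Where do the two sides of the step stand relative to each other? The aldehyde and the alcohol on the right are compared with the two molecules on the left, each relaxed on its own. The optimisation level itself returns a reaction energy of 8.4 kcal/mol at B3LYP-D3(BJ)/def2-SVP in the gas phase, in electronic energy, between the separate, relaxed molecules of the two sides. The single points, taken in the same order, begin with a reaction energy of 9.4 kcal/mol at B3LYP-D3(BJ)/def2-TZVP//B3LYP-D3(BJ)/def2-SVP in the gas phase, in electronic energy, between the separate, relaxed molecules of the two sides. Next stands a reaction energy of 9.4 kcal/mol at M06-2X/def2-TZVP//B3LYP-D3(BJ)/def2-SVP in the gas phase, in electronic energy, between the separate, relaxed molecules of the two sides. Then comes a reaction energy of 9.0 kcal/mol at ωB97M-V/def2-TZVP//B3LYP-D3(BJ)/def2-SVP in the gas phase, in electronic energy, between the separate, relaxed molecules of the two sides. The pair sharing a functional closes the series, with a reaction energy of 10.0 kcal/mol at ωB97X-D/6-311+G(d,p)//B3LYP-D3(BJ)/def2-SVP in the gas phase, in electronic energy, between the separate, relaxed molecules of the two sides, and then a reaction energy of 9.5 kcal/mol at ωB97X-D/def2-TZVP//B3LYP-D3(BJ)/def2-SVP in the gas phase, in electronic energy, between the separate, relaxed molecules of the two sides.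

How far does each barrier lie from the one found at the optimisation level? For the first single point, with B3LYP-D3(BJ)/def2-SVP as the reference, B3LYP-D3(BJ)/def2-TZVP//B3LYP-D3(BJ)/def2-SVP gives a barrier, counted from the separated molecules, that is 8.0 kcal/mol higher, in electronic energy in the gas phase. Turning to the second, with B3LYP-D3(BJ)/def2-SVP as the reference, M06-2X/def2-TZVP//B3LYP-D3(BJ)/def2-SVP gives a barrier, counted from the separated molecules, that is 10.3 kcal/mol higher, in electronic energy in the gas phase. For the third, with B3LYP-D3(BJ)/def2-SVP as the reference, ωB97M-V/def2-TZVP//B3LYP-D3(BJ)/def2-SVP gives a barrier, counted from the separated molecules, that is 11.2 kcal/mol higher, in electronic energy in the gas phase. Within the closing pair, with B3LYP-D3(BJ)/def2-SVP as the reference, ωB97X-D/6-311+G(d,p)//B3LYP-D3(BJ)/def2-SVP gives a barrier, counted from the separated molecules, that is 10.4 kcal/mol higher, in electronic energy in the gas phase. And for its other member, with B3LYP-D3(BJ)/def2-SVP as the reference, ωB97X-D/def2-TZVP//B3LYP-D3(BJ)/def2-SVP gives a barrier, counted from the separated molecules, that is 10.8 kcal/mol higher, in electronic energy in the gas phase.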